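Which bonds have to be made and broken in `CC(C)(C)[C@@H:5]1[C:7](C)=[CH:8][O:4]1>>CC(C)(C)/[CH:5]=[C:7](\C)[CH:8]=[O:4]`?

As drawn, from left to right, this step is a four-electron ring opening of a 2H-oxete.

One bond breaks: O4-C5, the single bond that closes the ring between the oxygen and the carbon bearing the tert-butyl group. No pair of atoms that stands apart on the left is joined on the right. The other changes lie in the bond orders as drawn. O4-C8 rises to a double bond, and that oxygen becomes a carbonyl oxygen. C5-C7 rises to a double bond. C8-C7 drops to a single bond. The reactant is a four-membered ring of one oxygen and three carbons, with one carbon-carbon double bond in it. The product is an open-chain unsaturated aldehyde with C8 as its aldehyde carbon. C5 carries a tert-butyl group and one hydrogen, and it is a stereocentre in the reactant; in the product it is an alkene carbon, and that stereocentre is gone. C7 carries a methyl group, and C8 one hydrogen. Across the new C5-C7 double bond, the tert-butyl group and C8 are drawn trans.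

A single level serves throughout, B3LYP-D3(BJ)/def2-SVP in the gas phase, for geometries and harmonic frequencies too; the two reaction energies told here are taken between the reactant and the product, each at its lowest located minimum, as the product side's energy less the reactant side's; throughout this class one molecule becomes another. This step has an electronic reaction energy of -21.5 kcal/mol; with zero-point energy it stands at -22.2 kcal/mol: a correction of -0.7 kcal/mol. Every vibration keeps some energy even at absolute zero, its zero-point energy; the number of molecules stays the same, so no free motion is traded for vibration: the correction comes from vibrations that have grown stiffer or softer. Over 14,077 computed steps of every class in which one molecule becomes another (up to 26 non-hydrogen atoms), the median correction is 0.0 kcal/mol, four in five from -0.9 kcal/mol to +1.8 kcal/mol; so a step of no known class is estimated by its electronic reaction energy unchanged, with 1.8 kcal/mol as the margin. For the 319 steps counted in this class alone the correction has a median of -0.5 kcal/mol and spans -0.9 kcal/mol to -0.2 kcal/mol in four cases of five; this step lies inside that range. The class's rule gives a further step's reaction energy with zero-point energy as its electronic reaction energy less 0.5 kcal/mol, give or take 0.4 kcal/mol, as far as that range reaches from the median; neither margin says how accurate a reaction energy is at this level: each measures the spread of the correction. Worked on this step, the rule by the count of molecules keeps -21.5 kcal/mol; computed: -22.2 kcal/mol; 0.7 kcal/mol apart, inside the count's margin of 1.8 kcal/mol. Worked with the class's median, -21.5 kcal/mol less 0.5 kcal/mol comes to -22.0 kcal/mol, 0.2 kcal/mol from the computed -22.2 kcal/mol, inside the class's margin of 0.4 kcal/mol; the nearer estimate is the class's.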